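Notes on this one, reading the groups off the drawing before anything else: `COC(=O)C[C@:6]1(c2ccccc2)[CH2:9][C:5](=O)[O:2]1>>COC(=O)C[C:6](c1ccccc1)=[CH2:9].O=[C:5]=[O:2]`. C6 is the busy carbon. It carries a phenyl ring directly and a side-chain methylene that leads on to a methyl ester, and its other two bonds go into the ring, to O2 and to C9. It has no hydrogen and it is the one stereocentre in the drawing. C9, next to it, is a plain ring methylene with two hydrogens, lying between C6 and C5. C5 is a carbonyl carbon, with its own oxygen outside the ring, and O2 links C5 back to C6.

The reactant is a cyclic ester with four ring atoms, one of them oxygen, plus a second ester group out on the side chain.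

In this step the ring comes apart into two fragments, as C9-C5 breaks and C6-O2 breaks. On one fragment, C9-C6 rises to a double bond, which makes C9 the methylene end of a new alkene. On the other, O2-C5 rises to a double bond, and C5 departs bearing two doubly bonded oxygens, as carbon dioxide.

We have computed 33 reactions of this reaction's class ourselves and counted them into a card (the numbers of one class's reactions, counted together); as drawn, each of them is a loss of carbon dioxide from a beta-lactone ([2+2] cycloreversion to an alkene); these reactions all start from a 4,4-disubstituted, 3-substituted, 4-substituted or 3,3,4-trisubstituted beta-lactone. Measured from the minimum at the reactant end of the path, every barrier here is an electronic energy at ωB97M-V/def2-TZVP//B3LYP-D3(BJ)/def2-SVP in the gas phase. The card's barriers have a median of 41.7 kcal/mol; eight of ten lie between 34.9 kcal/mol and 47.1 kcal/mol. The card's test on itself: each member is left out in turn and given the median of the others; the mean absolute error is 3.9 kcal/mol, and 21% of the estimates lie within two kcal/mol. For this reaction, left out of the count, the card says 41.7 kcal/mol. Calculated, this reaction's barrier is 36.9 kcal/mol. This reaction's barrier falls inside the span of eight of ten of the card's barriers. The estimate stands 4.8 kcal/mol too high, which is larger than the 3.9 kcal/mol that the card errs by on the mean. At the saddle point, C9-C5 measures 1.68 Å to 1.75 Å in eight of ten of the card's reactions, 1.73 Å by the card's estimate and 1.66 Å in the calculation; C6-O2 measures 2.19 Å to 2.30 Å in eight of ten of the card's reactions, 2.22 Å by the card's estimate and 2.31 Å in the calculation.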